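`O=[C:9](O)[NH2:2].N[CH:5]=[O:3]`

Look at the ring before anything else: at the saddle point the reacting atoms N2, C5, O3 and C9 form a ring of four atoms, and every bond that changes lies in it. The two molecules that come in are `NC(=O)O` and `NC=O`, and with labels the whole step is `O=[C:9](O)[NH2:2].N[CH:5]=[O:3]>>N[CH:5]([O:3][C:9](=O)O)[NH2:2]`.

What can you read off these drawings? In `O=[C:9](O)[NH2:2]` the amino nitrogen N2 is bonded to the carboxyl carbon C9. In `N[CH:5]=[O:3]` the carbon C5 carries a double bond to O3, one hydrogen and an amino group of its own. Now go round the ring. N2-C5 forms. C9-O3 forms. C9-N2 breaks. C5-O3 drops to a single bond. So two bonds form and one breaks, and the amino group has changed its place from C9 to C5, while O3 now links C5 to C9. The product is `N[CH:5]([NH2:2])[O:3][C:9](=O)O`, with two amino groups on C5.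

Where do the geometries come from? The saddle point and the minima on both sides of it were optimised at B3LYP-D3(BJ)/def2-SVP, and each other level named below is a single point on those structures.

That leaves you with two questions. How high is the barrier of this exchange at each level? And how far does each of the other levels differ from the geometry's own level?

You need a convention before any energy can be told: the level is B3LYP-D3(BJ)/def2-SVP in the gas phase and the energies are given in electronic energy, unless something else is named; a barrier is counted from the separated molecules.

Take the barriers as one row, with the geometry's own level at its head. In the calculation, the barrier in electronic energy above the separated molecules in the gas phase, always with the saddle point and the minima on both sides as optimised at B3LYP-D3(BJ)/def2-SVP, comes to 49.1 kcal/mol at B3LYP-D3(BJ)/def2-SVP, 53.3 kcal/mol at B3LYP/def2-SVP, 49.3 kcal/mol at M06-2X/def2-TZVP and 49.3 kcal/mol at ωB97M-V/def2-TZVP.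

Now the shifts, in the same order of levels. You begin with the level that differs from the geometry's own in its name by the correction term alone: going from B3LYP-D3(BJ)/def2-SVP to B3LYP/def2-SVP//B3LYP-D3(BJ)/def2-SVP, in electronic energy in the gas phase, raises the barrier, counted from the separated molecules, by 4.1 kcal/mol. What about the next level in the row? Here going from B3LYP-D3(BJ)/def2-SVP to M06-2X/def2-TZVP//B3LYP-D3(BJ)/def2-SVP, in electronic energy in the gas phase, moves the barrier, counted from the separated molecules, by 0.1 kcal/mol, which counts as about the same. And for the remaining level, going from B3LYP-D3(BJ)/def2-SVP to ωB97M-V/def2-TZVP//B3LYP-D3(BJ)/def2-SVP, in electronic energy in the gas phase, moves the barrier, counted from the separated molecules, by 0.2 kcal/mol, which counts as about the same.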